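`[H]/[N:5]=[CH:4]\C.C[NH:8][CH:1](C)[CH3:7]`

I look first at what hangs on each reacting atom. The imine carbon C4 carries a methyl group and one hydrogen, and the imine nitrogen N5 carries one hydrogen. In the amine, N8 carries a methyl group and its own hydrogen, and it is bonded to C1. That carbon bears one hydrogen, a methyl group and the methyl carbon C7, and H7 is one of the three hydrogens on C7. The reaction as drawn is `[H]/[N:5]=[CH:4]\C.C[NH:8][CH:1](C)[CH3:7]>>C[CH:1]=[CH2:7].C[CH:4]([NH2:5])[NH:8]C`.

Reading across the arrow, N8-C4 forms and H7-N5 forms. C7-H7 breaks and C1-N8 breaks. C4-N5 drops to a single bond and C1-C7 rises to a double bond. C4 ends up with both N5 and N8 on it, and it keeps its methyl group. N8 keeps its methyl group and its own hydrogen. C1 and C7 leave as `C=CC`, and the other product is `CNC(C)N`.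

The forecaster reasoned that all these changes belonged to one ring of six atoms. It concluded that the path would run in one stage through a single transition state. The forecaster judged that the moving hydrogen sat on a plain methyl carbon with a strong bond to break. It reasoned that C1-N8 was a plain amine bond with no leaving-group help. The forecaster inferred a figure for the barrier from these two costs. It expected N8 to engage C4 first. It reasoned that this contact would polarize the system and loosen C1-N8. The break of C1-N8 and the shift of H7 should then come behind it. With a slightly uphill reaction and a costly break at C7-H7, the transition state should be late, past the midpoint and resembling the products.

Now for the calculation. The level is B3LYP-D3(BJ)/def2-SVP in the gas phase and the energies are given in electronic energy, unless something else is named; a barrier is counted from the complex of the two partners. By bond order is meant the Wiberg bond order in the IAO basis.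

Look at N8 and C4 on the way up, and at how far H7 stands from N5. In the calculation, 26% into the stretch of the path in which the bonds change, the electronic energy at B3LYP-D3(BJ)/def2-SVP in the gas phase stands at 23.8 kcal/mol above the complex of the two partners; N8-C4 is 1.95 Å long (bond order 0.31), H7-N5 is 1.86 Å long (0.08), C7-H7 is 1.11 Å long (0.87), C1-N8 is 1.48 Å long (0.96).

Where does the transition state lie? The transition state comes at 52% of the stretch of the path in which the bonds change. The blind forecast that the transition state would be late does not hold: judged by how far the bond changes have come, the transition state is central.

How high is the step? The calculation gives a 51.5 kcal/mol barrier in electronic energy above the complex of the two partners at B3LYP-D3(BJ)/def2-SVP in the gas phase. Beside it stands a 53.5 kcal/mol barrier in electronic energy above the complex of the two partners at ωB97M-V/def2-TZVP//B3LYP-D3(BJ)/def2-SVP in the gas phase. Turning to the figure itself, the blind forecast of 38.0 kcal/mol for the barrier in electronic energy above the complex of the two partners at B3LYP-D3(BJ)/def2-SVP in the gas phase came out 13.5 kcal/mol too low.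

For a chemist planning around this step, the next question is the sequence of events. Do the bonds change together or one after the other? Take the two carbon-nitrogen bonds at the ends of the N8 bridge. N8-C4 is half changed at 39% of the stretch of the path in which the bonds change, and C1-N8 is half changed at 71% of that stretch. As for that pair, the blind forecast that N8-C4 would change before C1-N8 along the path holds: along the path C1-N8 lags behind N8-C4.

The moving hydrogen is the other thing to ask about, with its old bond to C7 and its new bond to N5. Along the path C7-H7 and H7-N5 change together, and along the path C7-H7 changes before C1-N8. The picture at the saddle point comes next, with the same bonds to compare. At the transition state, C7-H7 is further along than C1-N8. At the transition state, C1-N8 is less advanced than N8-C4.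

How many stages does the path have? The blind forecast that the path would run in one stage holds: the path has a single stage.

Next, look at the two bonds that break, C7-H7 and C1-N8, and at what N5 has done with the former H7. Then, in the computed path, 76% into the stretch of the path in which the bonds change, the electronic energy at B3LYP-D3(BJ)/def2-SVP in the gas phase stands at 40.4 kcal/mol above the complex of the two partners; N8-C4 is 1.52 Å long (bond order 0.90), H7-N5 is 1.03 Å long (0.83), C7-H7 is 2.00 Å long (0.08), C1-N8 is 1.87 Å long (0.40). At 76% of that stretch the path is not yet at its end: the energy there lies 36.2 kcal/mol above the minimum at the product end of the path. The calculation puts the overall balance at a reaction energy of 4.2 kcal/mol in electronic energy between the minima at the two ends of the path at B3LYP-D3(BJ)/def2-SVP in the gas phase.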